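I begin with the drawing: `c1cccc(C(C(OC[C@@H]2CCC[N:9](C2)C)=O)(C)c2ccccc2)c1.C[CH2:4][Br:6]>>CC(C(=O)OC[C@@H]1CCC[N@@+:9](C)([CH2:4]C)C1)(c1ccccc1)c1ccccc1.[Br-:6]`. N9 carries a methyl group and two ring carbons. C4 carries a methyl group and Br6. The ring of the substrate has six atoms. A side arm on that ring holds an ester group, and the carbon next to its carbonyl bears a methyl group and two phenyl groups. In the product N9 bears four carbons and a positive charge, and Br6 is a bromide anion. N9-C4 forms. C4-Br6 breaks. The drawing shows a substitution of halide by a tertiary amine.

Now my questions. How high is the barrier of this step? Which kind of energy do I quote it in? From where do I count it? I fix my convention: numbers mean gas-phase electronic energy, counted from the isolated molecules, if nothing else is said. The origin of both energies and geometries is a neural network potential named OrbMol v2. I take the plain number: this step has a barrier that comes to 23.0 kcal/mol in electronic energy above the separate molecules. The barrier is that of one initial conformer.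

Next I change the kind of energy. Low modes after Grimme means that each vibration's entropy lies between that of a harmonic oscillator and that of a free rotor, the softer the vibration, the closer to the rotor, while zero-point energy and enthalpy stay harmonic. On the scale of free energy (low modes after Grimme, 1 atm and 298 K), the barrier from the separated molecules stands 14.1 kcal/mol above its value in electronic energy. For the same saddle point I now write a barrier that comes to 37.1 kcal/mol in free energy above the separated molecules.

Next I change the zero. Two partners offer me two choices: they stand apart, or they sit together as one pair. I commit to the pair. From the two partners' complex the electronic barrier is 4.1 kcal/mol higher than from the isolated molecules. I write down a barrier that comes to 27.1 kcal/mol in electronic energy above the two partners' complex. I keep that zero and go back to free energy. The step has a barrier that comes to 29.6 kcal/mol in free energy above the partners' complex. The potential imitates ωB97M-V in def2-TZVPD.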